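The bonds to be made and broken are those that differ between the two sides of `O=C[C:5]1=[CH:9][C:1](=O)[C:6](=[O:8])[O:4]1>>O=C[C:5]([CH:9]=[C:1]=O)=[O:4].[C-:6]#[O+:8]`. The step drawn here, read from left to right, is a loss of carbon monoxide from a furan-2,3-dione to an alpha-oxoketene. The reactant is a five-membered ring of C5, C9, C1, C6 and O4, with a carbon-carbon double bond between C5 and C9. O4 is the ring oxygen, bonded to C5 and C6. C6 is a carbonyl carbon with O8 as its oxygen, and it stands between O4 and C1. C1 is a second carbonyl carbon of the ring, with its own oxygen outside the ring, so the two carbonyl groups are on adjacent ring atoms. C9 bears one hydrogen. C5 bears a formyl group, which is the same on both sides of the arrow.

The bonds that have to break are O4-C6 and C6-C1, the two ring bonds at C6. Both are single bonds as drawn, and their loss takes C6 out of the ring with O8 still attached, which opens the ring to a chain. No bond forms between atoms that were unconnected in the reactant. The remaining changes are changes of order among atoms that stay bonded. O4-C5 rises to a double bond, and O4 becomes the oxygen of a ketone carbonyl at C5. C9-C5 drops to a single bond. C1-C9 rises to a double bond, and C9, C1 and the oxygen on C1 make up the ketene unit of the product. C6-O8 rises to a triple bond as drawn, and the carbon monoxide carries a formal negative charge on C6 and a formal positive charge on O8. The open chain thus runs from the formyl group on C5, through the carbonyl of C5 and O4, to C9 with its hydrogen and the ketene carbon C1. These six bonds touch all five ring atoms and O8. The formyl group and the oxygen on C1 carry none of them.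

Counted from the minimum at the reactant end of the path, the energies are electronic, at B3LYP-D3(BJ)/def2-SVP in the gas phase; how far a bond has come is measured by the share made of its change in Wiberg bond order from end to end of the path. The step has a barrier of 24.2 kcal/mol and a reaction energy of +13.3 kcal/mol. The saddle point has O4-C6 at 2.07 Å (bond order 0.25) and C6-C1 at 1.99 Å (bond order 0.42). At the saddle point the two breaking bonds have come 63% of their way on the mean; its class, 158 steps computed alike, has a median of 69%, with eight of ten from 65% to 74%: this step lies under the lower end of that span. These steps split at their median reaction energy, +18.8 kcal/mol: the less uphill half has its saddle points at a median of 67%, the other half at 72%: in this class the bonds have come less far at the saddle points of the less uphill steps; this step is of the less uphill half. From class to class: of the 87 classes computed alike, the third whose median reaction energies are the most downhill (-107.9 kcal/mol to -31.5 kcal/mol) has its classes' saddle points at a median of 27%, the middle third 39%, the third at the uphill end (-9.5 kcal/mol to +39.7 kcal/mol) 51%; this step's class, at +18.8 kcal/mol, is of the last third; for related steps textbooks know this direction, the more downhill the earlier the saddle point, as the Hammond postulate. Over the steps of this step's class the bond in O4-C6's place is the further along at the saddle point in 78 of every 100, the one in C6-C1's place in 0; in 22 the two are level or no call can be made; in this step O4-C6 is the further along. Eight of ten or more of the steps of this step's class keep within 5 points of its median; allow for as much on a next step of the class; less far the less uphill that next step is.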